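Take the step `CC[C:9](C)=[N+:5]=[N-:7].N#CC[C:8]#[CH:1]>>CC[C@:9]1(C)[N:5]=[N:7][C:8](CC#N)=[CH:1]1`: how high is its barrier, and what does its transition state look like?

Seeing only the structures, the forecaster reasoned that two new single bonds at the expense of two pi bonds should make this step strongly exothermic and push the transition state toward the reactant side. As drawn, from left to right, this step is a 1,3-dipolar cycloaddition of a diazo compound to an alkyne. Partner A is `CC[C:9](C)=[N+:5]=[N-:7]`, which bears N5, N7 and C9, and partner B is `[CH:1]#[C:8]CC#N`, which bears C1 and C8.

Let us read the drawing slowly before going further. In partner A, C9 carries a methyl group and an ethyl group and is double-bonded to N5, and N5 is double-bonded to the terminal nitrogen N7, with a formal plus on N5 and a formal minus on N7. In partner B, C1 is the terminal alkyne carbon, triple-bonded to C8, and C8 carries the cyanomethyl group. Two bonds form, C9-C1 and N7-C8, and these close a five-membered ring of C9, N5, N7, C8 and C1. C9-N5 drops to a single bond, and C1-C8 is drawn double in the product.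

Now back to the forecaster's reasoning about those atoms. The forecaster reasoned that the two alkyl groups on C9 raise the highest occupied orbital of the dipole and make its carbon end the nucleophilic terminus. The forecaster argued that the cyanomethyl group on C8 pulls electron density out of the alkyne and makes C1 the more electrophilic site. The forecaster concluded that donation from C9 into C1 should be the main interaction. C9-C1 should therefore be the shorter of the two forming bonds, and N7-C8 should stay fairly close to it in length. The forecaster judged that this match of dipole and alkyne should lower the barrier, and that the loss of alkyne linearity should add a cost. The transition state should be early.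

Now to the calculation, taking the geometry before any energy. The saddle point it locates has a single imaginary frequency of 417i cm-1, and of the stretching of the two forming bonds in the imaginary mode, C9-C1 makes up 61%. Between the diazo carbon and the alkyne terminus the optimised structure has C9-C1 at 2.25 Å at the transition state; the forecast of 2.30 Å for C9-C1 proved 0.05 Å too long, which counts as a hit. Across the ring, at the nitrogen end, stands N7-C8 at 2.39 Å; the forecast of 2.45 Å for N7-C8 proved 0.06 Å too long, which counts as a hit. For scale, set beside these C9-C1 at 1.50 Å at the product end of the path and N7-C8 at 1.44 Å.

Bond orders come next, and they need a definition. Charges are IAO charges and bond orders are Wiberg bond orders in the IAO basis, at B3LYP-D3(BJ)/def2-SVP. The two new contacts have a C9-C1 bond order of 0.28 at the transition state and an N7-C8 bond order of 0.21. The three bonds of the old skeleton stand with a C9-N5 bond order of 1.30, a C1-C8 bond order of 2.60 and an N5-N7 bond order of 2.28. Put as progress, C9-C1 stands at 27% of its change in bond order, and N7-C8 stands at 19% of its change in bond order. On average the two forming bonds stand at 23% of their change in bond order. The blind forecast that the transition state would be early holds: the saddle point is early. As for the course of the path, along the path the bonds change in one stage, with a synchronicity of 0.83 at the transition state.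

Which way does charge flow between the partners on the way there? Partner A has given up 0.14 e of charge at the transition state, and partner B has taken up 0.14 e of charge at the transition state. Two atoms make this concrete: the path starts from C9 with a charge of -0.06 e at the reactant end of the path and comes to C9 with a charge of 0.04 e at the transition state. On the alkyne side it starts from C1 with a charge of -0.21 e at the reactant end of the path and comes to C1 with a charge of -0.24 e at the transition state. The orbitals of the separate partners are the next thing to look at. The gap from the HOMO of partner B to the LUMO of partner A at B3LYP-D3(BJ)/def2-SVP, 7.1 eV, is larger than the gap from the HOMO of partner A to the LUMO of partner B at B3LYP-D3(BJ)/def2-SVP, 5.4 eV.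

Now the energies. Energies are given in electronic energy at ωB97M-V/def2-TZVP//B3LYP-D3(BJ)/def2-SVP in the gas phase and a barrier is counted from the separated molecules, unless something else is named. The step overall comes to a -64.3 kcal/mol reaction energy between the separate, relaxed molecules of the two sides, in electronic energy at ωB97M-V/def2-TZVP//B3LYP-D3(BJ)/def2-SVP in the gas phase. Each partner pays a distortion energy on the way to the saddle point, and the two distorted partners then interact. The electronic distortion energy of partner B at B3LYP-D3(BJ)/def2-SVP in the gas phase, 7.8 kcal/mol, is smaller than that of partner A, 13.5 kcal/mol. The 13.5 kcal/mol of electronic energy to distort partner A, the 7.8 kcal/mol of electronic energy to distort partner B and the electronic interaction energy of -15.6 kcal/mol between them add up to the barrier of 5.7 kcal/mol in electronic energy above the separated molecules at B3LYP-D3(BJ)/def2-SVP in the gas phase. Your question about height has its answer in a barrier of 8.7 kcal/mol above the separated molecules, in electronic energy at ωB97M-V/def2-TZVP//B3LYP-D3(BJ)/def2-SVP in the gas phase, and the blind forecast of 11.0 kcal/mol for the barrier in electronic energy above the separated molecules at ωB97M-V/def2-TZVP//B3LYP-D3(BJ)/def2-SVP in the gas phase proved 2.3 kcal/mol too high.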